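I read the drawing: `C[C:2](=[O:1])[N:4](C)[Si:7](C)(C)C(F)F>>C/[C:2]([O:1][Si:7](C)(C)C(F)F)=[N:4]\C`. Si7 sits on N4 and carries two methyl groups and a difluoromethyl group. N4 also carries a methyl group. C2 carries a methyl group, N4 and O1. I commit to the skeleton now: N4 and O1 both hang on C2, so Si7 moves between two neighbours of one carbon. Si7-O1 forms and Si7-N4 breaks. N4-C2 rises to a double bond, and C2-O1 drops to a single bond. The end point is `C/N=C(\C)O[Si](C)(C)C(F)F`.

The other member is `C[C:2](=[O:1])[N:4](C)[Si:7](C)(C)c1ccoc1`. It has a 3-furyl group where the first has the difluoromethyl group. The ring of that group has five atoms, one of them an oxygen. The difluoromethyl group is one carbon with two fluorines and a hydrogen. The one change sits directly on Si7, an atom that gains one bond and loses another. Neither group takes part in the bonds that change.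

What should that change do? The forecaster reasoned that an electron-poor silicon would accept the oxygen lone pair more readily. It reasoned that the difluoromethyl group would pull density from Si7 through its two fluorines. The forecaster thought the 3-furyl group would do less to sharpen the acidity of Si7. The forecaster expected the difluoromethyl member to have the lower barrier. It also expected the gap to be limited, with the effect passing indirectly through one silicon-carbon bond.

Now I need energies. The level is ωB97M-V/def2-TZVP//B3LYP-D3(BJ)/def2-SVP in the gas phase and the energies are given in electronic energy, unless something else is named; a barrier is counted from the reactant at its lowest located minimum. On the order of the two barriers, the blind forecast that the difluoromethyl member would have the lower barrier holds: the barrier in electronic energy above the reactant at its lowest located minimum at ωB97M-V/def2-TZVP//B3LYP-D3(BJ)/def2-SVP in the gas phase for the 3-furyl member, 15.7 kcal/mol, is higher than that for the difluoromethyl member, 11.2 kcal/mol. The blind forecast of 2.0 kcal/mol for the gap by which the difluoromethyl member would lie below the other, both barriers taken in electronic energy above the reactant at its lowest located minimum at ωB97M-V/def2-TZVP//B3LYP-D3(BJ)/def2-SVP in the gas phase, came out 2.5 kcal/mol too small. Side by side, the barrier in electronic energy above the reactant at its lowest located minimum at ωB97M-V/def2-TZVP//B3LYP-D3(BJ)/def2-SVP in the gas phase of the difluoromethyl member lies 4.5 kcal/mol below that of the 3-furyl member. The barrier in electronic energy above the reactant at its lowest located minimum at B3LYP-D3(BJ)/def2-SVP in the gas phase for the 3-furyl member, 18.3 kcal/mol, is higher than that for the difluoromethyl member, 13.9 kcal/mol.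

Now the saddle points. The varied group sits on Si7. The bond I ask about next is the new one at that atom. In the calculation, Si7-O1 at the transition state of the 3-furyl member, 1.98 Å, is longer than that bond at the transition state of the difluoromethyl member, 1.89 Å. I move on to the bond that is breaking at the same atom. Si7-N4 at the transition state of the 3-furyl member, 2.02 Å, is shorter than that bond at the transition state of the difluoromethyl member, 2.10 Å. Then the place on the path. The transition state is central in both members.

Next I look at the atoms that carry the shift. Charges are IAO charges and bond orders are Wiberg bond orders in the IAO basis, at B3LYP-D3(BJ)/def2-SVP. Si7, N4 and O1 are the ones I check. The two members are about the same in the charge on Si7, the charge on N4 and the charge on O1, all at the transition state. Where does each step end? The reaction energy in electronic energy between the separate, relaxed molecules of the two sides at ωB97M-V/def2-TZVP//B3LYP-D3(BJ)/def2-SVP in the gas phase for the 3-furyl member, 3.2 kcal/mol, and that for the difluoromethyl member, 3.3 kcal/mol, are about the same.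

One question remains for me. How does the Si7-O1 distance at the transition state go with the barrier?

In this pair the lower barrier in electronic energy above the reactant at its lowest located minimum at ωB97M-V/def2-TZVP//B3LYP-D3(BJ)/def2-SVP in the gas phase goes with the shorter Si7-O1 distance at the transition state.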